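What happens to the bonds in the step `CC(C)[C@@:2]1(F)[CH:6]=[CH:7][C:3]1=O>>CC(C)/[C:2](F)=[CH:6]/[CH:7]=[C:3]=O`, and how high is its barrier?

The bond to be broken is C3-C2, and no bond forms between atoms that were unconnected. Three other bonds change their order: C3-C7 rises to a double bond, C6-C2 rises to a double bond, and C7-C6 drops to a single bond.

The reactant `CC(C)[C@@:2]1(F)[CH:6]=[CH:7][C:3]1=O` is a cyclobutenone, and its ring has four atoms: C2, C6, C7 and C3. C3 is the carbonyl carbon and carries the oxygen. C6 and C7 are the two ends of the ring double bond, and each holds one hydrogen. C2 is the saturated ring carbon: it bears the isopropyl group and the fluorine, its two ring neighbours are C6 and C3, and it is the stereocentre as drawn. The bond that breaks therefore joins the carbonyl carbon to the carbon bearing fluorine, and it lies opposite C7-C6 in the ring.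

With C3-C2 broken, the ring is open and the four carbons form a chain in the order C2, C6, C7, C3. The product `CC(C)/[C:2](F)=[CH:6]/[CH:7]=[C:3]=O` is a ketene: C3 has double bonds to C7 and to the oxygen. C2 has three neighbours, the isopropyl carbon, the fluorine and C6, so the stereocentre of the reactant is gone. C7-C6 is the single bond that links the alkene unit to the ketene unit, and C6 and C7 keep their hydrogens. As drawn, the isopropyl group and C7 stand on opposite sides of C6-C2, with the fluorine on the side of C7.

What remains is the height of the barrier between these two structures.

Each number in a solvent rests on single points at the gas-phase geometries, in electronic energy at B3LYP-D3(BJ)/def2-SVP, and is set against the gas phase; the barrier is counted from the minimum at the reactant end of the path; up to 0.5 kcal/mol counts as about the same.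

For the opening of this ring, the calculation finds a barrier of 33.9 kcal/mol in the gas phase.

The step starts from the closed ring and ends at the open chain.

The conductor-like model raises the barrier by 1.3 kcal/mol in acetonitrile and raises it by 0.7 kcal/mol in toluene.

SMD raises the barrier by 1.5 kcal/mol in acetonitrile and raises it by 0.9 kcal/mol in toluene.

The conductor-like model and SMD lie within 0.5 kcal/mol of each other in the barrier, for each solvent.

By charge is meant the IAO charge.

The labelled atoms are the four ring carbons as drawn, C2, C6, C7 and C3, and at them C3-C2 breaks, C3-C7 and C6-C2 rise to double bonds, and C7-C6 drops to a single bond.

The labelled atoms bear about as much charge, whatever its sign, at the transition state as at the reactant end of the path.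

In every 100 steps computed alike whose labelled atoms bear about as much charge, signs aside, at the transition state, acetonitrile in the conductor-like model lowers the barrier in 51, raises it in 16 and leaves it about the same in 33: this step belongs to the 16 with the higher barrier; in SMD acetonitrile raises this step's barrier.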